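The bonds to make in `C1[C@@H](COc2c(F)cc(F)cc2)N(S(=O)(=O)c2cc3C(=O)C(=O)N(C[C:9]#[CH:8])c3cc2)CC1.c1(F)ccc(cc1)C[N:1]=[N+:7]=[N-:2]>>[cH:8]1[n:2][n:7][n:1](Cc2ccc(F)cc2)[c:9]1CN1C(C(c2c1ccc(S(=O)(N1CCC[C@H]1COc1c(cc(cc1)F)F)=O)c2)=O)=O` are C8-N2 and C9-N1. The drawing shows a cycloaddition of an azide to a terminal alkyne that gives the 1,5-triazole. No bond is drawn as breaking: C8 stays joined to C9, and N1, N7 and N2 stay linked in a chain, with N7 in the middle. The product carries a new five-membered ring.

Now what sits on the reacting atoms. Besides C9, C8 carries only a hydrogen. C9 carries a methylene group tied to the ring nitrogen of the substrate. N1 carries the methylene group of the fluorobenzyl unit, and N2 is the bare terminal nitrogen of the azide. So the drawing pairs the substituted alkyne carbon with the substituted azide nitrogen, and in the product the two methylene groups stand on neighbouring ring atoms, C9 and N1. The rest of the substrate, with its two ring carbonyls, the sulfonyl group, the pyrrolidine ring and the difluorophenoxy arm, carries no labels and looks the same on both sides of the arrow.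

Note for the numbers below: GFN2-xTB provided the Wiberg bond orders and the charges.

Open questions for the saddle point. Does the pair with the substituents, C9-N1, differ in length from the pair with the hydrogen and the bare nitrogen, C8-N2? Which new bond has come further? How much multiple-bond character remains in C8-C9, N1-N7 and N7-N2? Energies and geometries were computed with a neural network potential named OrbMol v2. The potential was fitted to ωB97M-V/def2-TZVPD. A small network trained on related steps at the potential's target DFT level corrected geometries and energies alike.

Lengths: C8-N2 at the saddle, 2.12 Å, and C9-N1, 2.14 Å, are about the same. The same structure has a C8-N2 bond order of 0.29 in the transition structure and a C9-N1 bond order of 0.24. Then the multiple bonds of the partners: a C8-C9 bond order of 2.58, an N1-N7 bond order of 1.48 and an N7-N2 bond order of 2.05.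

What do the new bonds look like once the ring is closed? The product has C8-N2 at 1.36 Å in the path's last minimum and a C9-N1 distance of 1.35 Å at the path's product end.

Next, the energies. For the record, counting starts at the complex of the two partners, with gas-phase electronic energy.

How high is the climb? The step faces a 22.6 kcal/mol barrier. Just one starting arrangement and conformer of the partners was followed.

And the product side? The calculation returns a -72.2 kcal/mol reaction energy, from the first minimum to the last.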